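The chain in `FC(F)(F)O[C:5]([CH2:8][CH2:7][CH:3]=[CH2:6])=[CH2:4]` carries two terminal alkene ends. One is the plain vinyl group, C3 with its methylene end C6. The other is C5 with its methylene end C4, and C5 also holds the oxygen of the trifluoromethoxy group. Two saturated carbons, C8 on C5 and C7 on C3, link the two alkenes.

Read as drawn, the step is `FC(F)(F)O[C:5]([CH2:8][CH2:7][CH:3]=[CH2:6])=[CH2:4]>>FC(F)(F)O[C:5](=[CH2:8])[CH2:4][CH2:6][CH:3]=[CH2:7]`. C6-C4 forms between the two methylene ends. C7-C8 breaks in the middle of the tether. C3-C7 rises to a double bond and C8-C5 rises to a double bond. C6-C3 drops to a single bond and C5-C4 drops to a single bond. The trifluoromethoxy group stays on C5 throughout, and the product `C=CCCC(=C)OC(F)(F)F` is written exactly as the starting material is, with the carbons in exchanged roles. At the saddle point the reacting atoms form a ring of six atoms, in the boat shape.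

How high is the climb to that boat? And does one saddle point give one number, or does the number depend on the method that evaluates it?

A convention has to stand in front of any energy: the level is ωB97M-V/def2-TZVP//B3LYP-D3(BJ)/def2-SVP in the gas phase and the energies are given in electronic energy, unless something else is named; a barrier is counted from the reactant at its lowest located minimum. On those terms the calculation finds a barrier in electronic energy above the reactant at its lowest located minimum at ωB97M-V/def2-TZVP//B3LYP-D3(BJ)/def2-SVP in the gas phase that comes to 43.6 kcal/mol.

What do other methods make of the very same geometries? Side by side, the barrier in electronic energy above the reactant at its lowest located minimum in the gas phase, always with the saddle point and the minima on both sides as optimised at B3LYP-D3(BJ)/def2-SVP, comes to 38.0 kcal/mol at B3LYP-D3(BJ)/def2-SVP, 40.1 kcal/mol at B3LYP/6-31G(d), 41.6 kcal/mol at M06-2X/def2-TZVP, 44.9 kcal/mol at ωB97X-D/def2-SVP and 43.6 kcal/mol at ωB97M-V/def2-TZVP.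

Each can also be held against the method that produced the geometry. For the unchanged functional in another basis, set against B3LYP-D3(BJ)/def2-SVP, B3LYP/6-31G(d)//B3LYP-D3(BJ)/def2-SVP raises the barrier, counted from the reactant at its lowest located minimum, by 2.1 kcal/mol, both in electronic energy in the gas phase (this shift includes the effect of dropping the dispersion correction). Next, set against B3LYP-D3(BJ)/def2-SVP, M06-2X/def2-TZVP//B3LYP-D3(BJ)/def2-SVP raises the barrier, counted from the reactant at its lowest located minimum, by 3.6 kcal/mol, both in electronic energy in the gas phase. Finally, set against B3LYP-D3(BJ)/def2-SVP, ωB97X-D/def2-SVP//B3LYP-D3(BJ)/def2-SVP raises the barrier, counted from the reactant at its lowest located minimum, by 6.9 kcal/mol, both in electronic energy in the gas phase.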